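We start with the bonds that have to be made and broken, and we put the step on the board to read them off: `C[C:3](/[CH:1]=[CH:6]/C=O)=[N+:5]=[N-:8]>>C[C:3]1=[CH:1][C@H:6](C=O)[N:8]=[N:5]1`. One bond forms, C6-N8, and none breaks as drawn. C6-C1 and C3-N5 drop to single bonds and C1-C3 rises to a double bond, while N5-N8 is drawn double on both sides. The new bond joins the end nitrogen N8 to C6, the carbon that carries the carbonyl group, and the methyl group stays on C3. The product holds a ring of five atoms: C3, C1, C6, N8 and N5. As drawn, from left to right, this step is a 1,5-electrocyclisation of a vinyldiazo compound to a 3H-pyrazole.

We locate the saddle point, with the aldehyde carbonyl group s-trans to the reacting C6-C1 double bond, and the minima on both sides at B3LYP-D3(BJ)/def2-SVP, in gas phase. Every other level we look at is a single point on those same geometries. So we have three questions for the board. How high is the barrier at the level of the geometry? What do the other two levels give? Where does the product end stand against the reactant end? What follows is electronic energy at B3LYP-D3(BJ)/def2-SVP in the gas phase, with each barrier counted from the minimum at the reactant end of the path, wherever nothing else is named.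

Taking the geometry's own level, the calculation finds a barrier that comes to 25.2 kcal/mol in electronic energy above the minimum at the reactant end of the path at B3LYP-D3(BJ)/def2-SVP in the gas phase. Next on the board comes a barrier that comes to 25.9 kcal/mol in electronic energy above the minimum at the reactant end of the path at B3LYP/def2-SVP//B3LYP-D3(BJ)/def2-SVP in the gas phase. Beside it we write a barrier that comes to 28.6 kcal/mol in electronic energy above the minimum at the reactant end of the path at M06-2X/def2-TZVP//B3LYP-D3(BJ)/def2-SVP in the gas phase.

Now the two ends of the path. We begin this column with a reaction energy that comes to 1.3 kcal/mol in electronic energy between the minima at the two ends of the path at B3LYP-D3(BJ)/def2-SVP in the gas phase. Its second entry is a reaction energy that comes to 2.2 kcal/mol in electronic energy between the minima at the two ends of the path at B3LYP/def2-SVP//B3LYP-D3(BJ)/def2-SVP in the gas phase. The third entry is a reaction energy that comes to -4.0 kcal/mol in electronic energy between the minima at the two ends of the path at M06-2X/def2-TZVP//B3LYP-D3(BJ)/def2-SVP in the gas phase.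

Now we turn to the differences against the geometry's own level, in the same order. What does the dispersion term do to the barrier? At B3LYP-D3(BJ)/def2-SVP, in electronic energy, the D3(BJ) dispersion term moves the barrier, counted from the minimum at the reactant end of the path, by 0.7 kcal/mol: the two values count as about the same. And the remaining level? With B3LYP-D3(BJ)/def2-SVP as the reference, M06-2X/def2-TZVP//B3LYP-D3(BJ)/def2-SVP gives a barrier, counted from the minimum at the reactant end of the path, that is 3.4 kcal/mol higher, in electronic energy in the gas phase.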